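In `CC(=O)[N-:4][N+:5](C)=[CH2:6].C=CC[CH:2]=[CH2:3]>>C=CC[C@H:2]1[CH2:6][N:5](C)[N:4](C(C)=O)[CH2:3]1` the bonds to be made are C6-C2 and N4-C3, and the double bonds C6-N5 and C2-C3 each drop to a single bond. As drawn, from left to right, this step is a 1,3-dipolar cycloaddition of an azomethine imine to an alkene. The azomethine imine `CC(=O)[N-:4][N+:5](C)=[CH2:6]` offers a chain of three atoms, N4, N5 and C6. N4 carries the formal negative charge and an acetyl group; N5 carries the formal positive charge and a methyl group, and its double bond leads to C6, a methylene end. The alkene `C=CC[CH:2]=[CH2:3]` reacts at C2-C3: C2 bears an allyl group and one hydrogen, and C3 is a terminal methylene carbon. The product `C=CC[C@H:2]1[CH2:6][N:5](C)[N:4](C(C)=O)[CH2:3]1` holds a new five-membered ring of C2, C6, N5, N4 and C3, and it has no formal charges. In that ring N4 bears the acetyl group and N5 the methyl group, each as a neutral nitrogen; C2 is a stereocentre bearing the allyl group, and C3 and C6 are ring methylene carbons. Measured from the separated molecules, the two barriers share one level, B3LYP-D3(BJ)/def2-SVP in the gas phase, which also gave geometries and harmonic frequencies; in this class two molecules meet at the saddle point. No vibration is ever at rest; what all of them keep at absolute zero is the zero-point energy, and its change enters the barrier. +1.2 kcal/mol: that is the correction of this step, whose barrier is 7.5 kcal/mol in electronic energy and 8.7 kcal/mol with zero-point energy. 101 of this class's steps give a median correction of +1.5 kcal/mol; their middle four fifths span +1.2 kcal/mol to +1.7 kcal/mol; the step told here lies at the lower end of that range. On a further step of the class add 1.5 kcal/mol to the electronic barrier and keep a margin of 0.3 kcal/mol: that held in at least four of five counted steps. Here: 7.5 kcal/mol plus 1.5 kcal/mol makes 9.0 kcal/mol, against 8.7 kcal/mol computed: 0.3 kcal/mol apart, inside the margin.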